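The diene `CC1=CC=CC1` is a five-membered carbon ring, and its labelled form `C[C:4]1=[CH:3][CH:6]=[CH:8]C1` marks the four atoms that react. C4 and C8 are the two ends of the diene: C4 carries the methyl group, C8 carries a hydrogen, and the ring methylene links them. C3 and C6, the inner carbons, each carry one hydrogen and are joined by the single bond of the diene. The dienophile `C=C(F)C=O`, labelled `O=C[C:1](F)=[CH2:5]`, is an alkene with both substituents on one carbon: C1 bears the fluorine and the formyl group, and C5 is a bare methylene end.

Each new bond joins one end of the diene to one alkene carbon, and two pairings are possible. In the meta pairing C4-C5 and C8-C1 form, as in `C[C:4]1=[CH:3][CH:6]=[CH:8]C1.O=C[C:1](F)=[CH2:5]>>C[C@:4]12C[C@H:8]([CH:6]=[CH:3]1)[C@:1](F)(C=O)[CH2:5]2`. In the ortho pairing C4-C1 and C8-C5 form, as in `C[C:4]1=[CH:3][CH:6]=[CH:8]C1.O=C[C:1](F)=[CH2:5]>>C[C@@:4]12C[C@@H:8]([CH:6]=[CH:3]1)[CH2:5][C@:1]2(F)C=O`. The remaining changes are common to both pairings: C4-C3 drops to a single bond, C6-C8 drops to a single bond, C3-C6 rises to a double bond, and C5-C1 drops to a single bond. Each pairing comes as an endo and an exo path, with the same bonds and a different name: endo meta, exo meta, endo ortho, exo ortho. Each transition state has a ring of six reacting atoms, with the formyl group s-cis to the reacting C5-C1 double bond. The products are `C[C@@]12C=C[C@@H](C1)[C@](F)(C=O)C2` for endo meta, `C[C@]12C=C[C@H](C1)C[C@]2(F)C=O` for exo ortho, `C[C@]12C=C[C@H](C1)[C@](F)(C=O)C2` for exo meta and `C[C@]12C=C[C@H](C1)C[C@@]2(F)C=O` for endo ortho.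

From the structures one would expect the methyl group on C4 to act as a donor and to concentrate the highest occupied orbital of the diene on C8. The forecaster reasoned that the formyl group on C1 would be the dominant acceptor and that the fluorine would add its inductive pull. These two should place the largest lowest-unoccupied coefficient on C5. The forecaster argued that the best orbital match would pair C8 with C5 and C4 with C1, and that the ortho paths would lie below the meta paths. The forecaster reasoned that the formyl group alone could interact with the developing double bond of the diene, and that within each pairing the endo arrangement should lie below the exo one. The expected sequence of barriers would run from endo ortho through exo ortho and endo meta to exo meta.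

Unless something else is named, an energy here is an electronic energy at ωB97M-V/def2-TZVP on geometries from B3LYP-D3(BJ)/def2-SVP in the gas phase, and a barrier is counted from the separated molecules. The blind forecast that the barriers would rise in the order the endo ortho path, the exo ortho path, the endo meta path and the exo meta path does not hold: in rising order of the barrier in electronic energy above the separated molecules at ωB97M-V/def2-TZVP//B3LYP-D3(BJ)/def2-SVP in the gas phase: the exo ortho path, 11.0 kcal/mol, and the exo meta path, 11.4 kcal/mol, and the endo ortho path, 11.5 kcal/mol, about the same; the endo meta path, 12.8 kcal/mol.

The four transition states can now be followed one at a time. By bond order is meant the Wiberg bond order in the IAO basis, at B3LYP-D3(BJ)/def2-SVP. Beginning with the meta pairing, the two forming bonds stand at 2.06 Å for C4-C5 and 2.43 Å for C8-C1 at the transition state of the endo meta path. On average the two forming bonds stand at 37% of their change in bond order, and C4-C5 is further along than C8-C1 at the transition state of the endo meta path. The ortho pairing gives 2.74 Å for C4-C1 and 1.99 Å for C8-C5 at the transition state of the exo ortho path. On average the two forming bonds stand at 33% of their change in bond order, and at the transition state of the exo ortho path, C8-C5 is further along than C4-C1. Back in the meta pairing, the optimised structure has 2.04 Å for C4-C5 and 2.47 Å for C8-C1 at the transition state of the exo meta path. On average the two forming bonds stand at 37% of their change in bond order, and at the transition state of the exo meta path, C4-C5 is further along than C8-C1. The remaining structure has 2.65 Å for C4-C1 and 2.00 Å for C8-C5 at the transition state of the endo ortho path. On average the two forming bonds stand at 34% of their change in bond order, and C8-C5 is further along than C4-C1 at the transition state of the endo ortho path. The transition state is early in all four paths.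

Between the two exo paths the comparison is direct: the barrier in electronic energy above the separated molecules at ωB97M-V/def2-TZVP//B3LYP-D3(BJ)/def2-SVP in the gas phase of the exo meta path and that of the exo ortho path lie 0.4 kcal/mol apart, which counts as about the same. The exo ortho path and the exo meta path lie too close to name a winner. Within the ortho pairing, the barrier in electronic energy above the separated molecules at ωB97M-V/def2-TZVP//B3LYP-D3(BJ)/def2-SVP in the gas phase of the endo ortho path and that of the exo ortho path lie 0.5 kcal/mol apart, which counts as about the same. Across the two remaining names of the comparison, the barrier in electronic energy above the separated molecules at ωB97M-V/def2-TZVP//B3LYP-D3(BJ)/def2-SVP in the gas phase of the endo meta path lies 1.8 kcal/mol above that of the exo ortho path.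

On the balance of the two forming bonds, in rising order of the synchronicity at the transition state: the exo ortho path, 0.48, and the endo ortho path, 0.51, about the same; the exo meta path, 0.67, and the endo meta path, 0.69, about the same. Beyond the saddle points lie the four products, and in rising order of the reaction energy in electronic energy between the separate, relaxed molecules of the two sides at ωB97M-V/def2-TZVP//B3LYP-D3(BJ)/def2-SVP in the gas phase: the exo meta path, -32.5 kcal/mol, and the exo ortho path, -32.4 kcal/mol, and the endo meta path, -31.9 kcal/mol, and the endo ortho path, -31.9 kcal/mol, about the same.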